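I start at the reactant end of the path, with two separate molecules. One is `C=CC`, a chain of three carbons with one double bond. The other is `[H]/N=C(\N)N(C)C`, a single carbon that carries three nitrogens. I need atom labels to keep track of them, so I write out the whole reaction: `C[CH:2]=[CH2:8].[H]/N=[C:6](\N)[N:9](C)C>>[H]/N=[C:6](\N)[CH2:8][CH:2](C)[N:9](C)C`.

I read the left side. C2 and C8 are the two carbons of the double bond. C2 carries the methyl group. C8 is the methylene end. C6 is the central carbon of the second molecule. It holds one nitrogen by a double bond and one amino nitrogen. Its third nitrogen is N9, which bears two methyl groups.

Now I read the right side. C6 keeps the first two nitrogens. Its third neighbour is now C8. N9 and its two methyl groups sit on C2, next to the methyl group that was there all along. I can now list the changes. C6-C8 forms. N9-C2 forms. N9-C6 breaks. C2-C8 drops to a single bond. That makes two bonds formed and one broken. The dimethylamino group has gone from one end of this set of atoms to the other. The reacting atoms form a ring of four atoms at the transition state: C2, C8, C6 and N9.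

That settles what changes. It leaves how. Where does the transition state lie? Do the bonds change together or one after the other? How high is the barrier? Is there a stopping place on the way?

I fix my terms. Energies are given in electronic energy at B3LYP-D3(BJ)/def2-SVP in the gas phase, unless something else is named, and a barrier is counted from the complex of the two partners. For the bonds, the charges are IAO charges and the bond orders are of Wiberg's kind, in the IAO basis.

Three distances carry the story, all of them sides of that ring: C6-C8, N9-C2 and N9-C6. I take them at one point on the climb: at 24% of the stretch of the path in which the bonds change the electronic energy at B3LYP-D3(BJ)/def2-SVP in the gas phase is 56.7 kcal/mol above the complex of the two partners, with C6-C8 at 2.30 Å (bond order 0.14), N9-C2 at 1.99 Å (0.28), N9-C6 at 1.51 Å (0.88).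

Next I look for the top of the climb. The transition state lies at 37% of the stretch of the path in which the bonds change. Judged by how far the bond changes have come, the transition state is central.

Now the height. The saddle point carries a 63.5 kcal/mol barrier in electronic energy above the complex of the two partners at B3LYP-D3(BJ)/def2-SVP in the gas phase, and beside it I set a 64.9 kcal/mol barrier in electronic energy above the complex of the two partners at ωB97M-V/def2-TZVP//B3LYP-D3(BJ)/def2-SVP in the gas phase.

On to the sequence. I look at N9, an atom that sits in both a forming and a breaking bond. Along the path N9-C2 changes before N9-C6. I want the places on the path as well. N9-C2 is half changed at 34% of the stretch of the path in which the bonds change, and N9-C6 is half changed at 64% of that stretch. The remaining new bond has its own place: C6-C8 is half changed at 46% of that stretch.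

Is there a stopping place between those marks? The path has a single stage.

I go on to the far edge of that stretch and look at the same three bonds once again. At 100% of the stretch of the path in which the bonds change the electronic energy at B3LYP-D3(BJ)/def2-SVP in the gas phase is 13.6 kcal/mol above the complex of the two partners, with C6-C8 at 1.56 Å (bond order 0.95), N9-C2 at 1.47 Å (0.97), N9-C6 at 2.17 Å (0.10). At 100% of that stretch the path is not yet at its end: the energy there lies 23.5 kcal/mol above the minimum at the product end of the path. The calculation closes with a reaction energy in electronic energy between the minima at the two ends of the path at B3LYP-D3(BJ)/def2-SVP in the gas phase that comes to -9.9 kcal/mol.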